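Before any number is trusted, it pays to see what the drawings alone say. The first reactant is `O=[N+]([O-])c1cccc([C:3]#[N+:8][O-:1])c1`. In it C3 is triply bonded to N8, N8 carries a formal positive charge and O1 a formal negative one, and C3 is attached to a benzene ring that bears a nitro group in the meta position. The second reactant is `C1[CH:7]=[CH:4]1`, a three-membered carbon ring in which C7 and C4 share the double bond and both are tied to the same methylene carbon. The product is `O=[N+]([O-])c1cccc([C:3]2=[N:8][O:1][C@H:4]3C[C@@H:7]23)c1`.

Comparing the two sides, C3-C7 forms and O1-C4 forms. The bond C3-N8 drops to a double bond, and C7-C4 drops to a single bond. The new heterocycle holds C3, N8, O1, C4 and C7, and it shares the C7-C4 edge with the three-membered ring, which is still there in the product. The nitro group and its benzene ring are drawn the same on both sides.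

What remains open? How high is the barrier? Where on the path does the transition state lie? Do the bonds change in one stage or in several? And where do the two new bonds stand at chosen points along the way?

Two conventions have to be fixed, or the numbers mean nothing. On energies, what follows is electronic energy at B3LYP-D3(BJ)/def2-SVP in the gas phase wherever nothing else is named, with each barrier counted from the complex of the two partners. On bonding, the bond orders are of Wiberg's kind, in the IAO basis and the charges are IAO charges.

Start at the reactant end and look at the two gaps between the partners, from C3 to C7 and from O1 to C4. In the calculation, at 3% of the stretch of the path in which the bonds change the electronic energy at B3LYP-D3(BJ)/def2-SVP in the gas phase is 8.0 kcal/mol above the complex of the two partners, with C3-C7 at 2.55 Å (bond order 0.07), O1-C4 at 2.63 Å (0.06).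

The next thing to know is the top of the profile. The reacting atoms form a ring of five atoms at the saddle point, and the transition state lies at 23% of the stretch of the path in which the bonds change. By that measure, judged by how far the bond changes have come, the transition state is early. The computed path has an 11.2 kcal/mol barrier in electronic energy above the complex of the two partners at B3LYP-D3(BJ)/def2-SVP in the gas phase. A sceptic asks for a second functional on the same geometry, and this yields a 13.4 kcal/mol barrier in electronic energy above the complex of the two partners at ωB97M-V/def2-TZVP//B3LYP-D3(BJ)/def2-SVP in the gas phase.

Now the question of stages. The answer is that along the path the bonds change in one stage. For each new bond one can also ask where its own midpoint falls. On the carbon side, C3-C7 reaches half of its change at 40% of the stretch of the path in which the bonds change. On the oxygen side, O1-C4 reaches half of its change at 52% of that stretch.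

Those marks point to the middle of the stretch as the place to inspect next, again with an eye on both new bonds and on the energy. There, at 51% of the stretch of the path in which the bonds change the electronic energy at B3LYP-D3(BJ)/def2-SVP in the gas phase is 2.7 kcal/mol below the complex of the two partners, with C3-C7 at 1.91 Å (bond order 0.69), O1-C4 at 2.19 Å (0.48).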